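`CC(C)/[CH:8]=[S+:9]/[O-:7].C1CC([CH:1]=[CH2:4])C1`

Two bonds have to be made here, one from C8 and one from O7 of `CC(C)/[CH:8]=[S+:9]/[O-:7]`, and each of them must end on a carbon of the alkene unit in `C1CC([CH:1]=[CH2:4])C1`, C1 or C4. As drawn, C8-S9 drops to a single bond and C1-C4 drops to a single bond. S9-O7 is drawn as a single bond on both sides of the reaction, with the formal charges on S9 and O7 gone from the product. The isopropyl group stands on C8, the cyclobutyl group stands on C1, and C4 is a methylene end.

The fork lies in how the two ends of the three-atom unit C8, S9, O7 meet the two alkene carbons. If C8 meets C4 and O7 meets C1, then C8-C4 and O7-C1 are the new bonds, the substituted carbon C1 ends up at oxygen, and the five-membered ring of `CC(C)[C@H:8]1[CH2:4][C@@H:1](C2CCC2)[O:7][S:9]1` or `CC(C)[C@H:8]1[CH2:4][C@H:1](C2CCC2)[O:7][S:9]1` closes. If C8 meets C1 and O7 meets C4, then C8-C1 and O7-C4 are the new bonds, C1 ends up at carbon, and the ring is that of `CC(C)[C@@H]1SOC[C@@H]1C1CCC1` or `CC(C)[C@H]1SOC[C@@H]1C1CCC1`. Each of these two pairings divides again by name, with the same bonds changing in both branches: an endo and an exo transition state. That gives four paths: the endo substituted carbon at oxygen path, the exo substituted carbon at oxygen path, the endo substituted carbon at carbon path and the exo substituted carbon at carbon path.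

Several questions stay open. How far have the new bonds come at each transition state? Does the pairing of atoms or the endo and exo name separate the barriers? And what differs from one path to the next alongside the barrier?

Each transition state holds the reacting atoms in a ring of five atoms. For what comes next, bond orders are Wiberg bond orders in the IAO basis and charges are IAO charges, at B3LYP-D3(BJ)/def2-SVP. With C8-C4 and O7-C1 as the bonds in the making, the two forming bonds have made 33% of their change in bond order on average at the transition state of the endo substituted carbon at oxygen path, and the two forming bonds have made 34% of their change in bond order on average at the transition state of the exo substituted carbon at oxygen path. With C8-C1 and O7-C4 as the bonds in the making, the two forming bonds have made 37% of their change in bond order on average at the transition state of the endo substituted carbon at carbon path, and the two forming bonds have made 36% of their change in bond order on average at the transition state of the exo substituted carbon at carbon path. Bond by bond, at the transition state of the exo substituted carbon at carbon path, C8-C1 and O7-C4 are about equally far along. The transition state is early in all four paths. How evenly do the two new bonds of each path take shape? In rising order of the synchronicity at the transition state: the endo substituted carbon at oxygen path, 0.80, and the exo substituted carbon at oxygen path, 0.83, about the same; the endo substituted carbon at carbon path, 0.95, and the exo substituted carbon at carbon path, 0.96, about the same.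

The two alkene carbons can also be read at these saddle points, with the pairing of atoms as the contrast. Where C1 meets O7, the optimised structure carries -0.31 e on C4 at the transition state of the endo substituted carbon at oxygen path and -0.05 e on C1. Where C1 meets C8, the corresponding structure has -0.17 e on C1 at the transition state of the endo substituted carbon at carbon path and -0.19 e on C4.

Now the heights of the four saddle points. For these, energies are given in electronic energy at ωB97M-V/def2-TZVP//B3LYP-D3(BJ)/def2-SVP in the gas phase, unless something else is named, and a barrier is counted from the separated molecules. In the calculation, in rising order of the barrier in electronic energy above the separated molecules at ωB97M-V/def2-TZVP//B3LYP-D3(BJ)/def2-SVP in the gas phase: the endo substituted carbon at oxygen path, 17.7 kcal/mol, and the exo substituted carbon at oxygen path, 18.2 kcal/mol, about the same; the endo substituted carbon at carbon path, 21.9 kcal/mol, and the exo substituted carbon at carbon path, 22.2 kcal/mol, about the same. Within the pairing that puts C1 at oxygen, the barrier in electronic energy above the separated molecules at ωB97M-V/def2-TZVP//B3LYP-D3(BJ)/def2-SVP in the gas phase of the endo substituted carbon at oxygen path and that of the exo substituted carbon at oxygen path lie 0.5 kcal/mol apart, which counts as about the same. The endo substituted carbon at oxygen path and the exo substituted carbon at oxygen path lie too close to name a winner. Turning to the pairing that puts C1 at carbon, the barrier in electronic energy above the separated molecules at ωB97M-V/def2-TZVP//B3LYP-D3(BJ)/def2-SVP in the gas phase of the endo substituted carbon at carbon path lies 4.2 kcal/mol above that of the endo substituted carbon at oxygen path. For the remaining exo substituted carbon at carbon path, the barrier in electronic energy above the separated molecules at ωB97M-V/def2-TZVP//B3LYP-D3(BJ)/def2-SVP in the gas phase of the endo substituted carbon at oxygen path lies 4.5 kcal/mol below that of the exo substituted carbon at carbon path.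

Next comes O7, which carries the formal negative charge in `CC(C)/[CH:8]=[S+:9]/[O-:7]` and ends up bonded to a different carbon in each pairing. In rising order of the charge on O7 at the transition state: the endo substituted carbon at oxygen path, -0.74 e, and the exo substituted carbon at oxygen path, -0.74 e, about the same; the endo substituted carbon at carbon path, -0.70 e, and the exo substituted carbon at carbon path, -0.70 e, about the same. Does the charge on O7 at the transition state go along with the barrier here?

Among the four paths, in every pair that differs in both, the lower barrier in electronic energy above the separated molecules at ωB97M-V/def2-TZVP//B3LYP-D3(BJ)/def2-SVP in the gas phase goes with the more negative charge on O7 at the transition state.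

Now the reaction energies. Computed for the four ring closures, in rising order of the reaction energy in electronic energy between the separate, relaxed molecules of the two sides at ωB97M-V/def2-TZVP//B3LYP-D3(BJ)/def2-SVP in the gas phase: the endo substituted carbon at oxygen path, -39.0 kcal/mol; the exo substituted carbon at oxygen path, -37.9 kcal/mol; the exo substituted carbon at carbon path, -36.3 kcal/mol; the endo substituted carbon at carbon path, -34.5 kcal/mol. Does the reaction energy go along with the barrier here?

Among the four paths, in every pair that differs in both, the lower barrier in electronic energy above the separated molecules at ωB97M-V/def2-TZVP//B3LYP-D3(BJ)/def2-SVP in the gas phase goes with the lower reaction energy between the separate, relaxed molecules of the two sides.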